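Question: starting from the structures in `CC(=O)[C:1]#[N+:9][N-:5]C.C1COC([C:8]#[N:3])O1>>CC(=O)[c:1]1[n:9][n:5](C)[c:8](C2OCCO2)[n:3]1`, follow this step along its path and say where its transition state lies and how high its barrier is.

Answer: two bonds have to be made, C1-N3 and N5-C8, and the drawing shows no pair of bonded atoms coming apart. One reactant, `C[N-:5][N+:9]#[C:1]C(C)=O`, has C1 carrying the acetyl group and triple-bonded to N9, which bears the formal positive charge. N9 is joined to N5, which bears the formal negative charge and the methyl group. The other reactant, `[N:3]#[C:8]C1OCCO1`, has a cyano group, C8 triple-bonded to N3, and C8 stands on a carbon of a ring that holds two oxygen atoms. The new bonds join the ends of these two units: C1 meets N3, and N5 meets C8. Each substituent stays where it is: the acetyl group on C1, the methyl group on N5 and the oxygen-containing ring on C8. The ring of the product, `CC(=O)[c:1]1[n:3][c:8](C2OCCO2)[n:5](C)[n:9]1`, runs from C1 through N9, N5, C8 and N3 back to C1. C1-N9 and N3-C8, drawn as triple bonds in the reactants, are ring bonds there, and N9-N5 is a ring bond too. The formal charges on N9 and N5 are absent from the drawn product.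

The step drawn here, read from left to right, is a 1,3-dipolar cycloaddition of a nitrile imine to a nitrile.

Two matters remain open from the structures: the place of the transition state on the path and the height of its barrier. Both need energies and bond orders. The level is B3LYP-D3(BJ)/def2-SVP in the gas phase and the energies are given in electronic energy, unless something else is named; a barrier is counted from the complex of the two partners. Bond orders are Wiberg bond orders in the IAO basis and charges are IAO charges.

Where does the transition state lie? The transition state lies at 30% of the stretch of the path in which the bonds change. The two new bonds, C1-N3 and N5-C8, are the ones to inspect there: 30% into the stretch of the path in which the bonds change, the electronic energy at B3LYP-D3(BJ)/def2-SVP in the gas phase stands at 10.3 kcal/mol above the complex of the two partners; C1-N3 is 2.20 Å long (bond order 0.23), N5-C8 is 2.23 Å long (0.21).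

How high is the barrier? The calculation gives a barrier of 10.3 kcal/mol in electronic energy above the complex of the two partners at B3LYP-D3(BJ)/def2-SVP in the gas phase. Beside it stands a barrier of 12.5 kcal/mol in electronic energy above the complex of the two partners at ωB97M-V/def2-TZVP//B3LYP-D3(BJ)/def2-SVP in the gas phase.

How far have the bond changes come at the transition state? Judged by how far the bond changes have come at the transition state, 17% on average (under 40% early, over 60% late), the transition state is early; the per cent of the stretch says where it lies on the way, which is another measure. Along the path the bonds change in one stage.

Next the bonds to inspect are again C1-N3 and N5-C8, the two that close the ring through N9: 77% into the stretch of the path in which the bonds change, the electronic energy at B3LYP-D3(BJ)/def2-SVP in the gas phase stands at 24.6 kcal/mol below the complex of the two partners; C1-N3 is 1.60 Å long (bond order 0.98), N5-C8 is 1.74 Å long (0.83). The point at 77% of that stretch is not the path's end: its energy stands 50.2 kcal/mol above the minimum at the product end of the path. The step as computed has a reaction energy in electronic energy between the minima at the two ends of the path at B3LYP-D3(BJ)/def2-SVP in the gas phase that comes to -74.8 kcal/mol.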